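Note to self on what the forecaster could see: the drawn reactant `C[CH:5](N)O[C:7]#[CH:4]`, the drawn product `C[C:5]1(N)O[C:7]1=[CH2:4]`, the list of changing bonds, the level and the medium. What it could not see: any energy, any length, any bond order of the calculation.

What the drawings say. In the reactant C5 carries a methyl group, an amino group, the ether oxygen and H5. The oxygen leads on to C7, and C7 is triply bonded to the terminal carbon C4. In the product C5 and C7 are bonded, so a three-membered ring of C5, the oxygen and C7 closes, and the former H5 sits on C4. As a list: C5-H5 breaks, C4-H5 forms, C5-C7 forms. C7-C4 drops to a double bond. The reacting atoms H5, C5, C7 and C4 make a ring of four atoms at the transition state.

Now the forecast. The forecaster reasoned that the small ring being made would force a poor geometry on both the hydrogen transfer and the carbon-carbon closure. It reasoned that the amino group and the ether oxygen would push electron density into C5, and that this should soften the barrier somewhat. The forecaster concluded that the awkward four-centre transfer and the cost of the ring should outweigh that help. The forecaster thought the product would lie above the reactant, since a triple bond is given up for a small ring. The forecaster inferred that the transition state should therefore resemble the product. The forecaster pictured C5-C7 already close to a bonding distance, with C5-H5 expected to be clearly stretched.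

Then the calculation, geometry before energy. The saddle point has 1.30 Å for C4-H5 and 2.33 Å for C5-C7 and 1.56 Å for C5-H5 at the transition state. For the electronic side of the same picture I need a convention: the charges are IAO charges and the bond orders are of Wiberg's kind, in the IAO basis, at B3LYP-D3(BJ)/def2-SVP on the data set's geometries. The calculation gives a C5-H5 bond order of 0.37 at the transition state and a C4-H5 bond order of 0.54. For the ring-closing bond it gives a C5-C7 bond order of 0.23, and for the former triple bond a C7-C4 bond order of 2.14. On how far each has changed: C5-H5 stands at 60% of its change in bond order, and C4-H5 stands at 58% of its change in bond order. On the closing bond: C5-C7 stands at 23% of its change in bond order. Comparing hydrogen transfer with closure: at the transition state, C4-H5 is further along than C5-C7. Over all three: on average the three forming and breaking bonds stand at 47% of their change in bond order at the transition state. The charges in the calculation include a charge of 0.23 e on C5 and a charge of -0.37 e on C4.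

Energies need their convention too: what follows is electronic energy at B3LYP-D3/TZVP in the gas phase wherever nothing else is named, with each barrier counted from the reactant as the data set optimised it on its own. The RGD1 data set gives the energies, at B3LYP-D3/TZVP; ours, on the set's geometries, are the bond orders and charges, at B3LYP-D3(BJ)/def2-SVP; the set assigned the saddle point to this reaction with a trained classifier, and it reports no path followed from it at a DFT level. The calculation gives a 56.4 kcal/mol barrier in electronic energy at B3LYP-D3/TZVP in the gas phase (above the reactant as the data set optimised it on its own). Between the two sides it gives a reaction energy of -13.3 kcal/mol in electronic energy at B3LYP-D3/TZVP in the gas phase (between the molecules of the two sides, each as the data set optimised it on its own). At this level, then, the calculation goes against the forecaster's guess that the product would lie above the reactant. For the way back it gives a reverse barrier in electronic energy at B3LYP-D3/TZVP in the gas phase (above the product as the data set optimised it on its own) that comes to 69.8 kcal/mol.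

Verdicts, item by item. On the barrier: the blind forecast of 50.0 kcal/mol for the barrier in electronic energy at B3LYP-D3/TZVP in the gas phase (above the reactant as the data set optimised it on its own) was 6.4 kcal/mol too low. On the ring-closing distance: the blind forecast of 1.98 Å for C5-C7 at the transition state was 0.35 Å too short. On the breaking bond to hydrogen: the forecast of 1.40 Å for C5-H5 was 0.16 Å too short. On the position of the saddle point: the blind forecast that the transition state would be late does not hold: the saddle point is central.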